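Take the reaction as drawn and look at which groups sit on the reacting atoms: `Fc1ccc(/[CH:3]=[CH:5]\[CH2:7][O:2][CH:4]=[CH2:1])cc1>>Fc1ccc([C@H:3]([CH2:1][CH:4]=[O:2])[CH:5]=[CH2:7])cc1`. What do you see on the left? C3 carries a para-fluorophenyl ring and is joined by a double bond to C5. C5 is bonded to the methylene carbon C7, and C7 holds the ether oxygen O2. On the other side of O2 stands a vinyl group, with C4 bonded to the oxygen and C1 as its methylene end. Notice also that the ring on C3 and the carbon C7 stand on the same side of the double bond as drawn.

Now walk along the chain and count: C1, C4, O2, C7, C5, C3. That makes six atoms, with a double bond at each end of the chain and the oxygen between them. C1 and C3 are the two ends of this chain.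

What has become of them on the right? C3 now carries four different groups: a hydrogen, the fluorophenyl ring, the methylene carbon C1 and the carbon C5. C1 is bonded to C4, which is now an aldehyde carbon with O2 as its oxygen. C5 and C7 make up a terminal vinyl group. So one carbon-carbon bond forms and one carbon-oxygen bond breaks, the ether has become an aldehyde, and no atom has left the molecule. The fluorophenyl ring is carried along unchanged.

What does the calculation find between the two ends? At its saddle point the reacting atoms form a ring of six atoms, in a boat shape.

How high is the pass?

No structure was relaxed in a solvent: each number there rests on single points at the gas-phase geometries and is set against the gas phase; energies are electronic, at B3LYP-D3(BJ)/def2-SVP, the barrier counted from the minimum at the reactant end of the path; 0.5 kcal/mol or less counts as about the same. The calculation gives this rearrangement a barrier of 33.2 kcal/mol in the gas phase. The conductor-like model lowers the barrier by 1.4 kcal/mol in acetonitrile and lowers it by 0.7 kcal/mol in toluene. SMD lowers the barrier by 0.8 kcal/mol in acetonitrile and lowers it by 0.4 kcal/mol in toluene: the second counts as about the same as in the gas phase. The two continuum models part most for acetonitrile: SMD gives a barrier 0.6 kcal/mol higher than the conductor-like model. Charges are IAO charges. The labelled atoms are the six chain atoms as drawn, C1, C4, O2, C7, C5 and C3: C1-C3 forms, O2-C7 breaks, C4-O2 and C7-C5 each rise to a double bond, and C1-C4 and C5-C3 each drop to a single bond. The labelled atoms bear 0.16 e more charge, whatever its sign, at the transition state than at the reactant end of the path. Of every 100 steps computed alike whose labelled atoms bear over 0.10 e more charge, signs aside, at the transition state, acetonitrile in the conductor-like model lowers the barrier in 64, leaves it about the same in 20 and raises it in 16: this step is one of the 64 with the lower barrier; in SMD acetonitrile lowers this step's barrier.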